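To the forecaster, the first thought on seeing `Cc1c(O)o[nH]c1=O` was that a five-membered ring would have to be pulled apart in a single motion. The structures themselves set the task. In the labelled reactant `C[c:6]1[c:8](O)[o:7][nH][c:9]1=O`, O7 is the ring oxygen, joined to the hydroxyl-bearing C8 and to the ring nitrogen. C6 carries the methyl group and sits between C8 and the carbonyl carbon C9. On the product side stand `C[C:6]#[C:8]O` and `O=[C:9]1N[O:7]1`. To get there, C8-O7 breaks, C9-C6 breaks, and C9-O7 forms, which closes a three-membered ring of C9, nitrogen and O7. The two carbons C6 and C8 leave as the alkyne fragment with its methyl and hydroxyl groups. The reacting atoms C6, C8, O7 and C9 make up a ring of four atoms at the transition state.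

The forecaster reasoned that the step should be costly, since the delocalization of the reactant ring would have to be given up. It reasoned further that both products would lie high in energy. The forecaster judged that the hydroxyl lone pair on C8 and the nitrogen next to C9 could offer only slight help against these costs. From this it expected a high barrier and a climb toward the products, and it inferred that the transition state would therefore be late. For the geometry, the forecaster pictured O7 bridging the two carbons, and it expected the oxygen to stand closer to its new partner than to the old one. C8-O7 should then be stretched past a normal single bond, while the forecaster thought that C9-O7 would already be close to formed.

Geometry comes before energy in the calculation as well. The located saddle point has a single imaginary frequency of 402i cm-1, and the path runs in one stage. The distances start from C8-O7 at 1.35 Å at the reactant end of the path and C9-C6 at 1.46 Å. At the saddle point the calculation gives C9-O7 at 1.52 Å and C9-C6 at 1.66 Å and C8-O7 at 2.31 Å at the transition state. The new bond ends with C9-O7 at 1.33 Å at the product end of the path.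

How far each bond has come is a matter of bond orders, and a convention is needed: by bond order is meant the Wiberg bond order in the IAO basis, by charge the IAO charge, at B3LYP-D3(BJ)/def2-SVP. On that footing, C8-O7 stands at 90% of its change in bond order at the transition state, and C9-O7 stands at 65% of its change in bond order. For the carbon-carbon bond of the ring, C9-C6 stands at 40% of its change in bond order. The calculation also finds that the bond order of C9-C6 at the transition state, 0.66, is larger than that of C8-O7, 0.11. The alkyne fragment is taking shape at this point, with a C8-C6 bond order of 2.04 at the transition state. As an overall figure, the three forming and breaking bonds have made 65% of their change in bond order on average, and the calculation assigns a synchronicity of 0.81 at the transition state. On the sequence involving the carbon-carbon bond, along the path C9-C6 lags behind C8-O7, and along the path C9-C6 lags behind C9-O7. The motion across the saddle point can be divided among the bonds: of the stretching of the three forming and breaking bonds in the imaginary mode, C8-O7 makes up 52%.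

The charges describe the migrating oxygen. The calculation gives O7 with a charge of -0.25 e at the reactant end of the path and O7 with a charge of -0.44 e at the transition state. Its new partner is C9 with a charge of 0.40 e at the reactant end of the path and C9 with a charge of 0.53 e at the transition state.

For the energies a second convention applies: unless something else is named, an energy here is an electronic energy at ωB97M-V/def2-TZVP on geometries from B3LYP-D3(BJ)/def2-SVP in the gas phase, and a barrier is counted from the minimum at the reactant end of the path. The calculation gives a 110.0 kcal/mol barrier in electronic energy above the minimum at the reactant end of the path at ωB97M-V/def2-TZVP//B3LYP-D3(BJ)/def2-SVP in the gas phase. The choice of functional can be checked directly: on this one geometry the barrier in electronic energy above the minimum at the reactant end of the path in the gas phase comes to 111.7 kcal/mol at B3LYP-D3(BJ)/def2-SVP, 110.3 kcal/mol at M06-2X/def2-TZVP and 110.0 kcal/mol at ωB97M-V/def2-TZVP. The two product minima lie above the reactant, with a reaction energy of 81.3 kcal/mol in electronic energy between the minima at the two ends of the path at ωB97M-V/def2-TZVP//B3LYP-D3(BJ)/def2-SVP in the gas phase.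

The verdicts can now be taken item by item. On the height of the barrier, the blind forecast of 72.0 kcal/mol for the barrier in electronic energy above the minimum at the reactant end of the path at ωB97M-V/def2-TZVP//B3LYP-D3(BJ)/def2-SVP in the gas phase came out 38.0 kcal/mol too low. On the place of the saddle point along the path, the blind forecast that the transition state would be late holds: the saddle point is late. On the forming bond, the blind forecast of 1.75 Å for C9-O7 at the transition state came out 0.23 Å too long. On the breaking carbon-oxygen bond, the forecast of 2.05 Å for C8-O7 came out 0.26 Å too short.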